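Let us read this one straight from the drawing. The reactant is `CC[N@H+:6]([O-:3])[CH2:7]N`. Look at N6: it carries a formal positive charge, a hydrogen, an ethyl group, the oxygen O3 and the methylene carbon C7. O3 carries the formal negative charge and is bonded to N6 alone. C7 is a methylene that holds an amino group on its other side. So the two reacting partners, O3 and C7, are both attached to the same atom, N6.

Now the product, `CC[NH:6][O:3][CH2:7]N`. What is different? C7 sits on O3, and N6 keeps its hydrogen, its ethyl group and O3, with the formal charges gone. In bond terms, C7-N6 breaks and C7-O3 forms. The methylene with its amino group moves from nitrogen to the neighbouring oxygen, while the link between N6 and O3 is drawn single on both sides.

That leaves you with several open questions. Where on the path does the transition state lie? How long are the two changing bonds there, and which of them has come further? How high is the climb? And where does the energy stand once C7 has arrived on O3?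

Two conventions, then we walk. For the bonding, bond orders are Wiberg bond orders in the IAO basis and charges are IAO charges. For the energies, unless something else is named, an energy here is an electronic energy at B3LYP-D3(BJ)/def2-SVP in the gas phase, and a barrier is counted from the minimum at the reactant end of the path.

Does the migration pause anywhere on the way? In the calculation, the path has a single stage. Where is the top? According to the optimised path, the transition state comes at 49% of the stretch of the path in which the bonds change, and judged by how far the bond changes have come, the transition state is central.

Stop at that point and look at C7, which now stands between its old partner N6 and its new partner O3. What do the two distances and bond orders look like? The computed path shows that at 49% of the stretch of the path in which the bonds change the electronic energy at B3LYP-D3(BJ)/def2-SVP in the gas phase is 50.4 kcal/mol above the minimum at the reactant end of the path, with C7-O3 at 2.12 Å (bond order 0.24), C7-N6 at 2.07 Å (0.30). Which of the two changes has come further there? The bond orders say that at the transition state, C7-N6 is further along than C7-O3. You can also ask where each bond passes its own midpoint: C7-N6 is half changed at 45% of the stretch of the path in which the bonds change, and C7-O3 is half changed at 60% of that stretch.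

How high is the climb, then? On the geometry's own level the step has a barrier in electronic energy above the minimum at the reactant end of the path at B3LYP-D3(BJ)/def2-SVP in the gas phase that comes to 50.4 kcal/mol. Single points on the same geometries give a barrier in electronic energy above the minimum at the reactant end of the path at ωB97M-V/def2-TZVP//B3LYP-D3(BJ)/def2-SVP in the gas phase that comes to 52.8 kcal/mol.

Now go on to the far end of the stretch. What you want to look at there is the contact between C7 and O3, what remains between C7 and N6, and where the energy stands against the starting minimum. At the product end, at 100% of the stretch of the path in which the bonds change the electronic energy at B3LYP-D3(BJ)/def2-SVP in the gas phase is 8.9 kcal/mol below the minimum at the reactant end of the path, with C7-O3 at 1.56 Å (bond order 0.83), C7-N6 at 2.35 Å (0.01).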